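`CC(C)(C)[C:9](/[CH:2]=[C:5](/C)[O:7][SiH3:6])=[O:4]`

Start with what the drawing settles. C9 carries a tert-butyl group and C5 a methyl group, and C2, with its one hydrogen, stands between them. O4 is bonded to C9, O7 is bonded to C5, and in the reactant the silicon Si6 is bonded to O7. The step as drawn is `CC(C)(C)[C:9](/[CH:2]=[C:5](/C)[O:7][SiH3:6])=[O:4]>>CC(C)(C)/[C:9](=[CH:2]/[C:5](C)=[O:7])[O:4][SiH3:6]`. As drawn, from left to right, this step is a 1,5-shift of a silyl group between the two oxygens of a silyl enol ether of a 1,3-dicarbonyl compound. The O4-Si6 bond forms and the O7-Si6 bond breaks. C5-O7 rises to a double bond, O4-C9 drops to a single bond, C2-C5 drops to a single bond, and C9-C2 rises to a double bond.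

The drawing stops there. A sceptic still has to ask three things. How high is the saddle point between the two ends? Does that height depend on the kind of energy quoted? From which minimum is it counted?

The terms of the count need fixing before any number: what follows is electronic energy at ωB97M-V/def2-TZVP on geometries from B3LYP-D3(BJ)/def2-SVP in the gas phase wherever nothing else is named, with each barrier counted from the reactant at its lowest located minimum. On those terms, the calculation places the saddle point at a barrier in electronic energy above the reactant at its lowest located minimum at ωB97M-V/def2-TZVP//B3LYP-D3(BJ)/def2-SVP in the gas phase that comes to 5.4 kcal/mol.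

Is that figure enough for a molecule that vibrates? With zero-point energy in the count, the calculation has a barrier in electronic energy with zero-point energy above the reactant at its lowest located minimum at ωB97M-V/def2-TZVP//B3LYP-D3(BJ)/def2-SVP in the gas phase that comes to 5.1 kcal/mol. Going from electronic energy to electronic energy with zero-point energy at B3LYP-D3(BJ)/def2-SVP in the gas phase moves the barrier, counted from the reactant at its lowest located minimum, by 0.3 kcal/mol, which counts as about the same.

Enthalpy comes next, as a barrier in enthalpy above the reactant at its lowest located minimum at ωB97M-V/def2-TZVP//B3LYP-D3(BJ)/def2-SVP in the gas phase that comes to 4.7 kcal/mol. Going from electronic energy to enthalpy at B3LYP-D3(BJ)/def2-SVP in the gas phase moves the barrier, counted from the reactant at its lowest located minimum, by 0.7 kcal/mol, which counts as about the same.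

What of free energy? The computed value is a barrier in free energy (harmonic, 1 atm) above the reactant at its lowest located minimum at ωB97M-V/def2-TZVP//B3LYP-D3(BJ)/def2-SVP in the gas phase that comes to 5.2 kcal/mol. Going from electronic energy to free energy (harmonic, 1 atm) at B3LYP-D3(BJ)/def2-SVP in the gas phase moves the barrier, counted from the reactant at its lowest located minimum, by 0.2 kcal/mol, which counts as about the same.

The soft vibrations deserve a separate check. The treatment of low modes after Grimme gives each vibration an entropy between that of a harmonic oscillator and that of a free rotor, nearer the rotor the softer the vibration, while zero-point energy and enthalpy stay harmonic. That treatment yields a barrier in free energy (low modes after Grimme, 1 atm) above the reactant at its lowest located minimum at ωB97M-V/def2-TZVP//B3LYP-D3(BJ)/def2-SVP in the gas phase that comes to 5.3 kcal/mol.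

The standard state is the last item of this kind. The harmonic treatment then shows a barrier in free energy (harmonic, 1 M) above the reactant at its lowest located minimum at ωB97M-V/def2-TZVP//B3LYP-D3(BJ)/def2-SVP in the gas phase that comes to 5.2 kcal/mol. The low-mode treatment shows a barrier in free energy (low modes after Grimme, 1 M) above the reactant at its lowest located minimum at ωB97M-V/def2-TZVP//B3LYP-D3(BJ)/def2-SVP in the gas phase that comes to 5.3 kcal/mol.

Where does the count start? The reactant is one molecule, and the minimum at the reactant end of the path is a starting point of its own. Counted from there, the saddle point stands at a barrier in electronic energy above the minimum at the reactant end of the path at ωB97M-V/def2-TZVP//B3LYP-D3(BJ)/def2-SVP in the gas phase that comes to 5.4 kcal/mol.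

Where does the step lead? The calculation finds a 0.0 kcal/mol reaction energy in electronic energy between the minima at the two ends of the path at B3LYP-D3(BJ)/def2-SVP in the gas phase. The step has a -0.2 kcal/mol reaction energy in electronic energy between the minima at the two ends of the path at ωB97M-V/def2-TZVP//B3LYP-D3(BJ)/def2-SVP in the gas phase.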